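`COC(=O)C[N+:4](=[CH2:3])[O-:9].C1[CH:5]=[CH:1]1>>COC(=O)C[N:4]1[CH2:3][C@@H:5]2C[C@@H:1]2[O:9]1`

`CC[N+:4](=[CH2:3])[O-:9].C1[CH:5]=[CH:1]1>>CC[N:4]1[CH2:3][C@@H:5]2C[C@@H:1]2[O:9]1`

One class holds both reactions shown: taken from left to right as drawn, either one is a 1,3-dipolar cycloaddition of a nitrone to an alkene.

The (methoxycarbonyl)methyl member and the ethyl member both start from cyclopropene, a three-membered ring with its double bond between C5 and C1, and both have a nitrone in which C3 is double-bonded to N4 and N4 carries O9. The left-hand side of each reaction is these two separate molecules, the nitrone having a positive charge on N4 and a negative charge on O9. The right-hand side of each is one neutral molecule with two rings: a five-membered ring of N4, C3, C5, C1 and O9, fused at C5 and C1 to a three-membered ring. Two bonds form in both members: C3-C5 and O9-C1 are new bonds. C3-N4 drops to a single bond, and C5-C1 drops to a single bond. The one group that is changed stands on N4: the (methoxycarbonyl)methyl member has a methylene bearing an ester group there, the ethyl member an ethyl group. On both sides of each reaction this group is bonded directly to N4, an atom whose bonds change. The ester group of the (methoxycarbonyl)methyl member lies one methylene further off.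

Reaction energies are ranked with their signs, the more negative being the lower, and not ranked at 1.0 kcal/mol or less apart; the four reaction energies are electronic energies, computed at B3LYP-D3(BJ)/def2-SVP; for both members the reaction energy is taken between the separate, relaxed molecules of the two sides, right-hand side less left-hand side; in the solvent model no structure is relaxed again: reactants and products stand as optimised in the gas phase. The reaction energies in the gas phase are -58.8 kcal/mol (the (methoxycarbonyl)methyl member) and -56.1 kcal/mol (the ethyl member); the difference comes to 2.7 kcal/mol, and the lower value belongs to the (methoxycarbonyl)methyl member. The (methoxycarbonyl)methyl member's reaction energy in a conductor-like polarizable continuum model of acetonitrile amounts to -54.1 kcal/mol, the ethyl member's to -52.2 kcal/mol, so that the (methoxycarbonyl)methyl member lies 1.9 kcal/mol lower. On paper, the ethyl member's reaction forwards and the (methoxycarbonyl)methyl member's backwards add up to an exchange, whose energy is the ethyl member's reaction energy less the (methoxycarbonyl)methyl member's. The shifts from the gas phase to the conductor-like model of acetonitrile are +4.7 kcal/mol (the (methoxycarbonyl)methyl member) and +3.9 kcal/mol (the ethyl member); with its sign, the difference is +2.7 kcal/mol before and +1.9 kcal/mol after the change, 0.8 kcal/mol apart. For 286 pairs from 353 reactions of the class, a pair's difference changes by a median of 0.7 kcal/mol, against 3.9 kcal/mol for a reaction energy alone, both as sizes; in eight pairs out of ten the change is 1.4 kcal/mol or less; 195 pairs can be ranked in the gas phase, and in the conductor-like model of acetonitrile the ranking is unchanged in 161, reversed in none and lost, as too close, in 34; this pair was itself counted. Given a further pair from this class, carry the difference in the gas phase over unchanged; eight times out of ten the difference in the conductor-like model of acetonitrile lies within 1.4 kcal/mol of that; the lower member stays the lower in 161 of 195 pairs that can be ranked; one reaction energy alone shifts by 3.9 kcal/mol in the median, at least double the 0.7 kcal/mol of a difference; the counts compare one setting with the other and give no verdict on the continuum model. This pair: a change of 0.8 kcal/mol in the difference, within the 1.4 kcal/mol that covers eight pairs in ten; the (methoxycarbonyl)methyl member stays the lower member, in the gas phase and in the conductor-like model of acetonitrile.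

How often such an estimate holds was counted on some computed cases of the class; for further cases it may hold less often.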